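Question: how does the step `Cl[C:8]#[N+:5][O-:1].O=C1CCC[CH:4]=[C:9]1F>>O=C1CCC[C@H:4]2[O:1][N:5]=[C:8](Cl)[C@@:9]12F` run along its path, where does its transition state lie, and how high is its barrier?

The reacting atoms form a ring of five atoms: O1, N5, C8, C9 and C4. Three of them come from `[O-:1][N+:5]#[C:8]Cl`, an open chain in which O1 is bound to N5, N5 is joined by a triple bond to C8, and C8 carries the chlorine. The remaining two, C4 and C9, come from `O=C1CCC[CH:4]=[C:9]1F`. That molecule is a ketone with a six-membered carbon ring. In it, C9 carries the fluorine and stands next to the ketone carbon, and a double bond joins C9 to C4. C4 carries one hydrogen and links to a chain of three methylene groups that leads back to the ketone carbon.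

The drawn product is `O=C1CCC[C@H:4]2[O:1][N:5]=[C:8](Cl)[C@@:9]12F`. Reading the two sides against each other gives the bonds that change. Two bonds form: C8-C9 and O1-C4. C9-C4 drops to a single bond. C8-N5 is drawn triple on the left and double on the right. The new five-membered ring shares C4 and C9 with the six-membered ring, C8 keeps its chlorine, and C9 keeps its fluorine.

The step drawn here, read from left to right, is a 1,3-dipolar cycloaddition of a nitrile oxide to an alkene.

What is open can be put as questions. Where on the path does the transition state lie? Do C8-C9 and O1-C4 change together or one after the other? How high is the barrier, and what energy separates the two ends of the path?

Following the path needs two conventions. What follows is electronic energy at B3LYP-D3(BJ)/def2-SVP in the gas phase wherever nothing else is named, with each barrier counted from the complex of the two partners. Bond orders are Wiberg bond orders in the IAO basis and charges are IAO charges.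

Start with the position of the saddle point. The transition state comes at 32% of the stretch of the path in which the bonds change. Judged by how far the bond changes have come, the transition state is early. The molecule there is read at the two gaps of the ring, between C8 and C9 and between O1 and C4: 32% into the stretch of the path in which the bonds change, the electronic energy at B3LYP-D3(BJ)/def2-SVP in the gas phase stands at 12.7 kcal/mol above the complex of the two partners; C8-C9 is 2.27 Å long (bond order 0.24), O1-C4 is 2.27 Å long (0.23).

Now for the height of this saddle point. The climb to it comes out as a barrier of 12.7 kcal/mol in electronic energy above the complex of the two partners at B3LYP-D3(BJ)/def2-SVP in the gas phase. Beside it stands a barrier of 15.3 kcal/mol in electronic energy above the complex of the two partners at ωB97M-V/def2-TZVP//B3LYP-D3(BJ)/def2-SVP in the gas phase.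

Next comes the question of sequence, taken bond by bond. C8-C9 is half changed at 50% of the stretch of the path in which the bonds change, and O1-C4 is half changed at 53% of that stretch. Along the path the bonds change in one stage.

Then look at the same two pairs of atoms once more, at a point close to the limit of that stretch. Here, 99% into the stretch of the path in which the bonds change, the electronic energy at B3LYP-D3(BJ)/def2-SVP in the gas phase stands at 31.0 kcal/mol below the complex of the two partners; C8-C9 is 1.58 Å long (bond order 0.91), O1-C4 is 1.60 Å long (0.84).

The point at 99% of that stretch is not the path's end: its energy stands 7.4 kcal/mol above the minimum at the product end of the path. The step has a reaction energy in electronic energy between the minima at the two ends of the path at B3LYP-D3(BJ)/def2-SVP in the gas phase that comes to -38.4 kcal/mol. On the same geometries the more reliable ωB97M-V/def2-TZVP gives this step a reaction energy of -48.4 kcal/mol.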